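What the forecaster could see was the pair of drawn reactants, `C=[N:4][CH:1]=C` and `C[N:8](C)[C:2]#N`, the two products, `C=[CH:1][N:8](C)C` and `C=[N:4][C:2]#N`, and the four bonds that change; what it could not see was any number of the calculation. The drawn structures show an exchange. N8-C1 forms and C2-N4 forms, while C1-N4 breaks and N8-C2 breaks. The dimethylamino group changes from the cyano carbon C2 to the vinyl carbon C1, and the imine nitrogen N4 takes its place on C2. The four reacting atoms make a ring of four atoms at the transition state.

The forecaster reasoned that an exchange of bonds between two neutral closed-shell molecules should cost a great deal of energy in a four-centre array. It reasoned that the reacting atoms would have to approach through occupied lone pairs and pi clouds with nothing to stabilise the arrangement. The forecaster thought that N8 could attack C1 as a nucleophile while the lone pair of N4 could add to the cyano carbon C2, and it expected this push and pull to bring the barrier below that of an unactivated exchange. The forecaster argued that the conjugation given up in the cyanamide would be only partly repaid in the two products, and it expected a balanced transition state on those grounds. Both breaking bonds were expected to be strongly stretched. C1-N4 was expected to be the slightly longer of the two, because the forecaster thought that N8-C2 begins shorter and partly double in character.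

The RGD1 data set reports no path followed from this saddle point at a DFT level; it assigned the saddle point to this reaction with a trained classifier. The saddle point and the energies are the set's: electronic energies at B3LYP-D3/TZVP in the gas phase, each side as the set optimised it, each molecule on its own. Ours, at B3LYP-D3(BJ)/def2-SVP on the set's geometries, are the bond orders (Wiberg, IAO basis) and the IAO charges.

The geometry of the four-membered array comes before the energies. For the bond between the vinyl carbon and the imine nitrogen, the optimised saddle point has a C1-N4 distance of 1.67 Å at the transition state. On this length, the forecast of 1.95 Å for C1-N4 was 0.28 Å too long. The bond of the cyanamide that breaks appears with an N8-C2 distance of 1.62 Å. The forecast of 1.90 Å for N8-C2 was 0.28 Å too long. Set side by side, N8-C2 at the transition state, 1.62 Å, is shorter than C1-N4, 1.67 Å. The two forming bonds differ from one another: C2-N4 at the transition state, 1.46 Å, is shorter than N8-C1, 1.69 Å.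

The bond orders describe the same picture in another measure. For the breaking pair, the bond order of C1-N4 at the transition state, 0.64, and that of N8-C2, 0.66, are about the same, and N8-C2 and C1-N4 are about equally far along at the transition state. Each bond's share of its change can be given separately for the forming pair: N8-C1 has made 57% of its change in bond order at the transition state, and C2-N4 has made 74% of its change in bond order. Over the whole ring, the four forming and breaking bonds have made 55% of their change in bond order on average. As to where the saddle point stands between the two sides, the blind forecast that the transition state would be central holds: this is a central transition state.

The energies remain. The two sides are separated by a reaction energy of 2.5 kcal/mol. For the back reaction the data set's energies give a 68.1 kcal/mol reverse barrier above the separate products. In the forward direction the calculation finds a barrier above the separate reactants that comes to 70.7 kcal/mol. Against that figure, the blind forecast of 46.0 kcal/mol for the barrier was 24.7 kcal/mol too low.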